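Question: in the step `[H]/N=[C:1](/N)[CH2:2][O:9][C:7](C)=O>>[O:9]=[CH2:2].[H]/N=[C:1](/N)[C:7](C)=O`, which bonds change between which labelled atoms, and what barrier does the calculation give for it? In this step a carbon-carbon bond forms, a carbon-carbon bond breaks, a carbon-oxygen bond breaks and a carbon-oxygen single bond becomes a double bond; the steps of its class, steps that start from one molecule, taken from two public data sets and computed anew, all share this pattern of bonds between the same elements. Of a structure only the changing bonds, and which of them have an atom in common, decide on membership; 10 non-hydrogen atoms is the largest member's size.

The reactant `[H]/N=[C:1](/N)[CH2:2][O:9][C:7](C)=O` is an open chain, and all its atoms are formally neutral as drawn. C1 is the amidine carbon: it carries an imino group and an amino group, and it is also bonded to the methylene carbon C2. C2 bears O9, the single-bonded oxygen of the ester group. O9 is bonded to C7, the carbonyl carbon of the acetyl group, and C7 also carries a methyl group and the carbonyl oxygen. The amidine carbon C1 and the carbonyl carbon C7 are linked only through C2 and O9. In this step C7-C1 forms, C2-C1 breaks and C7-O9 breaks, and C2-O9 rises to a double bond. At the saddle point the reacting atoms C1, C2, O9 and C7 make up a ring of four atoms. The step starts from one molecule and gives two. C2 and O9 end up as formaldehyde, `C=O`. In the other product, `[H]/N=[C:1](/N)[C:7](C)=O`, the amidine carbon C1 now bears the acetyl carbon C7 directly, and C7 is a ketone carbon.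

Both barriers are electronic energies in the gas phase, counted from the minimum at the reactant end of the path, on geometries from B3LYP-D3(BJ)/def2-SVP. -1.0 kcal/mol: by so much this step's barrier moves from M06-2X/def2-TZVP, 90.9 kcal/mol, to ωB97M-V/def2-TZVP, 89.9 kcal/mol. Among the 107 steps of its class computed alike the median move is -1.2 kcal/mol; between -2.2 kcal/mol and 0.0 kcal/mol lie eight of ten: this step lies inside that span. The barrier at ωB97M-V/def2-TZVP of a next step computed alike is estimated by its barrier at M06-2X/def2-TZVP with the class's median added, give or take 1.2 kcal/mol: eight of ten or more of the counted steps lay inside. Left as it stands, this step's 90.9 kcal/mol at M06-2X/def2-TZVP lies 1.0 kcal/mol from its barrier at ωB97M-V/def2-TZVP; the sum with the median, 89.7 kcal/mol, is 0.2 kcal/mol off, within the allowance. This step is itself among the 107 steps counted.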